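Which bonds have to be made and which broken, with the atoms labelled as in `Fc1ccc([C:8](=[O:4])[N-:7][N+:5]#[C:2]c2ccccc2)cc1>>Fc1ccc(-[c:8]2[o:4][c:2](-c3ccccc3)[n:5][n:7]2)cc1`?

The step drawn here, read from left to right, is a ring closure of an N-acyl nitrile imine to a 1,3,4-oxadiazole.

Which bond is made? C2-O4 forms, and it is the one new bond between atoms that are unconnected in the reactant. O4 is the oxygen of the carbonyl group, and C2 is the carbon at the far end of the chain that starts at C8 and runs through N7 and N5.

Which bonds are broken? None is lost outright in the drawing. Three bonds change their order. C8-O4 drops from a double bond to a single bond. C2-N5 drops from a triple bond to a double bond. N7-C8 rises to a double bond.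

What sits at these atoms in the reactant? C8 is the carbonyl carbon, and it bears a benzene ring with a fluorine atom para to C8. N7 carries a formal negative charge, has no hydrogen, and is bonded to C8 and N5. N5 carries a formal positive charge and has no further substituent. C2 bears a plain phenyl group. The two formal charges cancel, and the reactant is one neutral open-chain molecule.

What is new in the product? It has a five-membered ring, the oxadiazole, closed through O4, which now links C2 and C8. Neither nitrogen carries a formal charge any more, and the two aryl groups are the same on both sides of the arrow.

B3LYP-D3(BJ)/def2-SVP, gas phase, for energies, geometries and harmonic frequencies alike; in this class one molecule passes through the saddle point, and both barriers count from the reactant at its lowest located minimum.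

Vibrations keep half a quantum each even at absolute zero: the zero-point energy; its change on the way to the saddle point goes into the barrier.

In electronic energy 6.6 kcal/mol, with zero-point energy 6.1 kcal/mol: this reaction's correction comes to -0.5 kcal/mol.

Over 97 counted reactions of the class: a median of -0.4 kcal/mol, -0.5 kcal/mol to -0.3 kcal/mol for four in five.

Taking 0.4 kcal/mol off the electronic barrier of each of these reactions gave the one with zero-point energy to within 0.1 kcal/mol in at least four cases in five: the margin to keep.

Here: 6.2 kcal/mol with the median correction, 6.1 kcal/mol by the calculation: 0.1 kcal/mol apart, inside the margin.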